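The reaction `CO[C:9](=[CH2:2])[O:3][CH2:1]/[CH:4]=[CH:5]/c1cccc([N+](=O)[O-])c1>>CO[C:9]([CH2:2][C@H:5](c1cccc([N+](=O)[O-])c1)[CH:4]=[CH2:1])=[O:3]` places a methoxy group on C9, beside the methylene end C2 and beside O3, and a nitro-substituted phenyl ring on C5, whose double bond to C4 leads through C1 to O3. Reading across the arrow, C2-C5 forms and O3-C1 breaks. C2-C9 drops to a single bond and C9-O3 rises to a double bond, which leaves an ester group. C4-C5 drops to a single bond and C1-C4 rises to a double bond, which leaves a terminal vinyl group on C5.

As drawn, from left to right, this step is a Claisen-type [3,3]-sigmatropic rearrangement of an allyl vinyl or allyl aryl ether, sulfide or amine.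

At the transition state the reacting atoms form a ring of six atoms, lying roughly as in the boat form of cyclohexane.

The forecaster reasoned that trading the reactant's weak carbon-oxygen single bond for a strong carbonyl and a new carbon-carbon bond would drive the step downhill. It thought that the conjugation lost between the C4-C5 double bond and the ring would take back part of that gain. For the barrier, the forecaster argued that the methoxy group on C9 would make the reacting double bond electron-rich and ease the climb. It reasoned that a boat would suffer eclipsing that a chair would avoid, and that this would add a penalty on top of a chair barrier.

For the energies that follow, unless something else is named, barriers are counted from the reactant at its lowest located minimum and given in electronic energy, in the gas phase, at ωB97M-V/def2-TZVP//B3LYP-D3(BJ)/def2-SVP. The bare electronic energy comes out as a barrier of 26.5 kcal/mol in electronic energy above the reactant at its lowest located minimum at ωB97M-V/def2-TZVP//B3LYP-D3(BJ)/def2-SVP in the gas phase. On the height of this saddle point, the blind forecast of 30.0 kcal/mol for the barrier in electronic energy above the reactant at its lowest located minimum at ωB97M-V/def2-TZVP//B3LYP-D3(BJ)/def2-SVP in the gas phase lies 3.5 kcal/mol over the calculated value.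

With zero-point energy included, the step has a barrier of 24.8 kcal/mol in electronic energy with zero-point energy above the reactant at its lowest located minimum at ωB97M-V/def2-TZVP//B3LYP-D3(BJ)/def2-SVP in the gas phase. Enthalpy places the saddle point at a barrier of 24.6 kcal/mol in enthalpy above the reactant at its lowest located minimum at ωB97M-V/def2-TZVP//B3LYP-D3(BJ)/def2-SVP in the gas phase. Free energy in the harmonic treatment gives a barrier of 26.0 kcal/mol in free energy (harmonic, 1 atm) above the reactant at its lowest located minimum at ωB97M-V/def2-TZVP//B3LYP-D3(BJ)/def2-SVP in the gas phase.

The treatment of low modes after Grimme gives each vibration an entropy between that of a harmonic oscillator and that of a free rotor, the closer to the rotor the softer the vibration, while zero-point energy and enthalpy stay harmonic. That treatment yields a barrier of 25.4 kcal/mol in free energy (low modes after Grimme, 1 atm) above the reactant at its lowest located minimum at ωB97M-V/def2-TZVP//B3LYP-D3(BJ)/def2-SVP in the gas phase. The standard state comes next: the harmonic treatment carries a barrier of 26.0 kcal/mol in free energy (harmonic, 1 M) above the reactant at its lowest located minimum at ωB97M-V/def2-TZVP//B3LYP-D3(BJ)/def2-SVP in the gas phase, and the treatment after Grimme carries a barrier of 25.4 kcal/mol in free energy (low modes after Grimme, 1 M) above the reactant at its lowest located minimum at ωB97M-V/def2-TZVP//B3LYP-D3(BJ)/def2-SVP in the gas phase.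

The path itself begins at a minimum of its own, which is a separate zero for the count. From there the calculation has a barrier of 21.2 kcal/mol in electronic energy above the minimum at the reactant end of the path at ωB97M-V/def2-TZVP//B3LYP-D3(BJ)/def2-SVP in the gas phase.

The step ends with a reaction energy that comes to -33.3 kcal/mol in electronic energy between the reactant and the product, each at its lowest located minimum at ωB97M-V/def2-TZVP//B3LYP-D3(BJ)/def2-SVP in the gas phase. The path itself shows a reaction energy that comes to -36.7 kcal/mol in electronic energy between the minima at the two ends of the path at ωB97M-V/def2-TZVP//B3LYP-D3(BJ)/def2-SVP in the gas phase. The same path also has a reaction energy that comes to -35.3 kcal/mol in electronic energy between the minima at the two ends of the path at B3LYP-D3(BJ)/def2-SVP in the gas phase. The blind forecast of -24.0 kcal/mol for the reaction energy in electronic energy between the reactant and the product, each at its lowest located minimum at ωB97M-V/def2-TZVP//B3LYP-D3(BJ)/def2-SVP in the gas phase lies 9.3 kcal/mol over the calculated value.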